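Take the reaction as drawn and look at which groups sit on the atoms that react: `NC(=O)[CH:4]=[CH2:1].N=[C:7]=[NH:2]>>NC(=O)[C:4]#[CH:1].[H]/N=[CH:7]/[NH2:2]`. On the left you have two carbons joined by a double bond. C4 carries the amide group and the hydrogen H4. Its neighbour C1 stands at the end of the double bond and carries H1. The second molecule is a chain of three heavy atoms with C7 in the middle, double-bonded to N2 on one side and to the other nitrogen on the other. C7 carries no hydrogen, and N2 carries one.

Which bonds must change? Read them off the two sides. C7-H4 and N2-H1 form, while C4-H4 and C1-H1 break. C4-C1 rises to a triple bond, and N2-C7 drops to a single bond. So both hydrogens leave the carbon pair and pass to the other molecule, H4 to C7 and H1 to N2. At the transition state the reacting atoms form a ring of six atoms: C1, H1, N2, C7, H4 and C4.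

What should you expect from these structures alone? Turning an alkene into an alkyne should cost more than saturating one cumulated carbon-nitrogen double bond would recover. The forecaster reasoned that such an uphill transfer would place the transition state late. The forecaster judged cyclic dehydrogenations of alkenes to be among the most demanding steps of this type, and it guessed a figure for the barrier. The forecaster argued that the two transfers would differ. It reasoned that N2 would be the basic end of the chain and would draw H1 from C1 largely as a proton. It thought that H4 would arrive on C7 more like a hydride, and, mistakenly, that C7 would have to pyramidalize, when this carbon only has to bend from linear to trigonal planar. It expected C1-H1 to break first and C7-H4 to form later, within a single stage through one transition state.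

Now follow the path from the reactant end. The level is B3LYP-D3(BJ)/def2-SVP in the gas phase and the energies are given in electronic energy, unless something else is named; a barrier is counted from the complex of the two partners. Bond orders are Wiberg bond orders in the IAO basis. Keep your eye on the four bonds to hydrogen, the two new ones and the two old ones: at 2% of the stretch of the path in which the bonds change the electronic energy at B3LYP-D3(BJ)/def2-SVP in the gas phase is 27.5 kcal/mol above the complex of the two partners, with C7-H4 at 1.77 Å (bond order 0.05), N2-H1 at 1.93 Å (0.04), C4-H4 at 1.08 Å (0.89), C1-H1 at 1.08 Å (0.91).

Next, go to the top of the climb. Where on the path does it stand? The transition state comes at 48% of the stretch of the path in which the bonds change. How high is it? The calculation gives a barrier of 70.3 kcal/mol in electronic energy above the complex of the two partners at B3LYP-D3(BJ)/def2-SVP in the gas phase. Beside it stands a barrier of 78.7 kcal/mol in electronic energy above the complex of the two partners at ωB97M-V/def2-TZVP//B3LYP-D3(BJ)/def2-SVP in the gas phase. Height first: the blind forecast of 50.0 kcal/mol for the barrier in electronic energy above the complex of the two partners at B3LYP-D3(BJ)/def2-SVP in the gas phase came out 20.3 kcal/mol too low. The blind forecast that the transition state would be late does not hold: judged by how far the bond changes have come, the transition state is central.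

Do the four bonds change one after the other, or all at once? Look at where each one reaches the middle of its own change, taking the pair on H1 and then the pair on H4. C1-H1 reaches half of its change at 43% of the stretch of the path in which the bonds change, and N2-H1 reaches half of its change at 44% of that stretch. For the other pair, C4-H4 reaches half of its change at 49% of that stretch, and C7-H4 reaches half of its change at 49% of that stretch. C1-H1 is further along than C7-H4 at the transition state, and at the transition state, C4-H4 and C7-H4 are about equally far along. As for the sequence, the blind forecast that C1-H1 would change before C7-H4 along the path has the numbers leaning in its favour: they put C1-H1 ahead, though not by enough on every measure for a firm call. The forecast that the path would run in one stage holds: the path runs in one stage.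

What do the same four bonds look like just beyond the top? At 50% of the stretch of the path in which the bonds change the electronic energy at B3LYP-D3(BJ)/def2-SVP in the gas phase is 70.1 kcal/mol above the complex of the two partners, with C7-H4 at 1.33 Å (bond order 0.47), N2-H1 at 1.15 Å (0.62), C4-H4 at 1.33 Å (0.45), C1-H1 at 1.56 Å (0.28). At 50% of that stretch the path is not yet at its end: the energy there lies 52.0 kcal/mol above the minimum at the product end of the path. For the whole step the calculation gives an 18.1 kcal/mol reaction energy in electronic energy between the minima at the two ends of the path at B3LYP-D3(BJ)/def2-SVP in the gas phase.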